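At the reactant end of the path, before any bond has started to change, two separate molecules stand side by side. The reaction as drawn is `C/[N+:8]([CH2-:9])=[CH:3]/C#N.Cl[C:5]#[CH:7]>>C[N:8]1[CH2:9][C:5](Cl)=[CH:7][C@H:3]1C#N`. The step drawn here, read from left to right, is a 1,3-dipolar cycloaddition of an azomethine ylide to an alkyne.

The ylide `[CH2-:9]/[N+:8](C)=[CH:3]\C#N` reacts through a chain of three heavy atoms: C9, N8 and C3. C9 is a methylene end with two hydrogens, and it carries the formal negative charge as drawn. N8 carries the formal positive charge and bears a methyl group; it is joined to C9 by a single bond and to C3 by a double bond. C3 bears one hydrogen and a cyano group. The two ends of the ylide therefore differ: one is a plain methylene end, and the other holds the cyano group.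

The alkyne `[CH:7]#[C:5]Cl` has two reacting atoms, C5 and C7, joined by a triple bond. C5 bears chlorine and C7 bears hydrogen, so the ends of this partner differ as well. The step as drawn pairs the four ends in one way: the cyano-bearing C3 meets the hydrogen-bearing C7, and the methylene carbon C9 meets the chlorine-bearing C5.

Two bonds form, C3-C7 and C9-C5. Each one joins an end of the ylide to a carbon of the alkyne, so a ring closes. No bond breaks outright, and every atom of both partners stands in the product `C[N:8]1[CH2:9][C:5](Cl)=[CH:7][C@H:3]1C#N`. The triple bond C7-C5 drops to a double bond, with chlorine still on C5 and hydrogen still on C7. The carbon-nitrogen double bond of the ylide appears as a single bond in the product, and the formal charges are gone from the drawing.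

The ring of the product holds five atoms: N8, C9, C5, C7 and C3. N8 is now a neutral ring nitrogen that keeps its methyl group. C9 keeps its two hydrogens and lies between N8 and C5. C3 carries four different neighbours, namely N8, C7, hydrogen and the cyano group, and it is drawn as a stereocentre with one configuration. The cyano group itself stands unchanged on C3 from the left side of the reaction to the right.

At B3LYP-D3(BJ)/def2-SVP in the gas phase: electronic energies, counted from the complex of the two partners; a bond's progress is the share made of its change in Wiberg bond order between the path's two ends. The step has a barrier of 7.1 kcal/mol and a reaction energy of -73.1 kcal/mol. The saddle point in numbers: C3-C7 2.61 Å (bond order 0.18) and C9-C5 2.35 Å (bond order 0.23). The 123 steps of its class, computed alike, have a median of 21% for how far the two forming bonds have come at the saddle point, and eight of ten lie between 15% and 23%; here it is 20% on the mean: this step lies inside that span. Cut in two at their median reaction energy, -67.2 kcal/mol, these steps part so: the more downhill half has its saddle points at a median of 19%, the other half at 22%: in this class the bonds have come less far at the saddle points of the more downhill steps; this step is of the more downhill half. Beside two other classes computed alike, from the most downhill on, each with its median reaction energy and the median of how far the bonds have come at its saddle points: this step's own class, 123 steps: -67.2 kcal/mol, 21%; 165 steps of the kind a hetero-Diels-Alder reaction of a heterodiene with an alkene: -29.0 kcal/mol, 35%; 509 steps of the kind a Cope rearrangement: -2.0 kcal/mol, 49%. A next step of this step's class has 6 points to allow for around the class's median: eight of ten or more of its steps keep within that; less far the more downhill that next step is.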